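`[BH3-:3][NH3+:6].CC(C)(c1ccco1)[CH:7]=[O:8]>>[BH2:3][NH2:6].CC(C)(c1ccco1)[CH2:7][OH:8]`

`[BH3-:3][NH3+:6].COC(=O)CC(C)(C)[CH:7]=[O:8]>>[BH2:3][NH2:6].COC(=O)CC(C)(C)[CH2:7][OH:8]`

The two reactions shown share their class: either one, taken from left to right as drawn, is a transfer of two hydrogens from an amine borane to a carbonyl group.

The single change between the two drawn reactions lies in the aldehyde: the 2-furyl member carries a 2-furyl ring at the place where the (methoxycarbonyl)methyl member carries a (methoxycarbonyl)methyl group. On the left-hand side of each reaction stand two molecules: the amine borane, with H3 on B3 and H6 on N6, B3 formally negative and N6 formally positive, and the aldehyde, whose C7 is double-bonded to O8. On the right-hand side of each stand a neutral molecule, in which B3 and N6 remain bonded and each carries two hydrogens, and a primary alcohol. Two bonds are new on the right-hand side, C7-H3 and O8-H6. Two are gone, B3-H3 and N6-H6. C7-O8 drops to a single bond. On both sides of each reaction the changed group is bonded to the carbon that carries C7; the atom through which it is attached stands two bonds from C7 and three from O8.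

Lower means further towards the negative; at 1.0 kcal/mol or less apart, two reaction energies are too close to call; neither the kind of energy nor the medium changes: each number is an electronic reaction energy in the gas phase; both reaction energies are defined alike: the difference between the separate, relaxed molecules of the two sides, with the left-hand side subtracted; the structures of reactants and products were optimised once, at B3LYP-D3(BJ)/def2-SVP, and both levels use them.

At B3LYP/def2-SVP the 2-furyl member shows a reaction energy of -23.2 kcal/mol, the (methoxycarbonyl)methyl member one of -24.4 kcal/mol; the difference comes to 1.2 kcal/mol, and the lower value belongs to the (methoxycarbonyl)methyl member.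

At B3LYP-D3(BJ)/def2-SVP the reaction energy of the 2-furyl member is -23.9 kcal/mol and that of the (methoxycarbonyl)methyl member -25.0 kcal/mol: a difference of 1.1 kcal/mol, and the (methoxycarbonyl)methyl member lies lower.

Run the (methoxycarbonyl)methyl member's reaction forwards and the 2-furyl member's backwards, on paper: the energy of that exchange is the (methoxycarbonyl)methyl member's reaction energy less the 2-furyl member's.

On going from B3LYP/def2-SVP to B3LYP-D3(BJ)/def2-SVP the reaction energy of the 2-furyl member shifts by -0.7 kcal/mol, the one of the (methoxycarbonyl)methyl member by -0.6 kcal/mol: the difference goes from -1.2 kcal/mol to -1.1 kcal/mol, a change of 0.1 kcal/mol.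

Within the class (271 counted pairs from 249 reactions), a reaction energy shifts by 0.5 kcal/mol in the median, a difference by 0.3 kcal/mol (sizes only); eight in ten differences change by 0.6 kcal/mol at most; of 202 pairs with a lower member at B3LYP/def2-SVP, that member is still the lower at B3LYP-D3(BJ)/def2-SVP in 187, the other one in none, and the call is too close in 15; that count includes this pair.

In the case of one more pair from this class, the difference at B3LYP/def2-SVP is kept as the estimate at B3LYP-D3(BJ)/def2-SVP, with 0.6 kcal/mol either way covering eight cases out of ten; in 187 of the 202 ranked pairs the lower member stays the same; one reaction energy alone shifts by 0.5 kcal/mol in the median, more than the 0.3 kcal/mol of a difference but short of double; the 0.6 kcal/mol reflects how the differences scatter, not how accurate either level is.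

For this pair the rule is off by 0.1 kcal/mol, a miss within the 0.6 kcal/mol that covers eight pairs in ten; at B3LYP/def2-SVP as at B3LYP-D3(BJ)/def2-SVP, the lower reaction energy belongs to the (methoxycarbonyl)methyl member.

How often such an estimate holds was counted on some computed cases of the class; for further cases it may hold less often.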